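`O/N=[C:3](/[CH3:5])[CH2:7][OH:8]`

The bonds change in a ring of six atoms at the saddle point, H5, C5, C3, C7, O8 and H8, in the reaction `O/N=[C:3](/[CH3:5])[CH2:7][OH:8]>>ON=[C:3]=[CH2:5].[O:8]=[CH2:7].[H][H]`. The steps of one class all share one pattern of changing bonds between the same elements; in this step a hydrogen-hydrogen bond forms, a carbon-carbon bond breaks, a carbon-hydrogen bond breaks, a hydrogen-oxygen bond breaks, a carbon-carbon single bond becomes a double bond and a carbon-oxygen single bond becomes a double bond; the members are steps that start from one molecule, taken from two public data sets and computed anew. Membership goes by the changing bonds and by which of them share an atom, not by what else the molecule bears; the largest member has 8 non-hydrogen atoms.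

The starting molecule `[CH3:5]/[C:3]([CH2:7][OH:8])=N/O` is the oxime of hydroxyacetone. C3 is the oxime carbon: it bears the double bond to nitrogen, whose oxygen carries the oxime hydroxyl group, and it bears two carbon substituents and no hydrogen. One substituent is the methyl group of C5, and H5 is one of its three hydrogens. The other is the methylene carbon C7, which bears the alcohol group, with O8 as its oxygen and H8 as its hydrogen. H5 and H8 thus start on different atoms, C5 and O8, with C3 and C7 standing between them. This one molecule gives three products: `[CH2:5]=[C:3]=NO`, a ketenimine with a hydroxyl group on nitrogen; `[CH2:7]=[O:8]`, formaldehyde; and `[H][H]`, dihydrogen. The C3-C7 bond breaks, which parts the carbon skeleton. C5-H5 breaks and O8-H8 breaks, and H5-H8 forms. C5-C3 rises to a double bond, and C7-O8 rises to a double bond. C3 now bears double bonds to C5 and to nitrogen, C5 is a methylene end with two hydrogens, and O8 is the carbonyl oxygen on C7.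

In this class one molecule passes through the saddle point; level, geometries and harmonic frequencies: B3LYP-D3(BJ)/def2-SVP; an ideal gas, 298.15 K, 1 atm; barriers count from the minimum at the reactant end of the path. The Gibbs free energy of activation is the electronic barrier plus the changes in zero-point energy and thermal enthalpy, plus the entropy term, which is minus the temperature times the change in entropy. This step has an electronic barrier of 99.4 kcal/mol; in free energy it stands at 91.1 kcal/mol: a correction of -8.3 kcal/mol. Taken alone the entropy term amounts to -0.1 kcal/mol; with one molecule, translation is kept and rotation nearly so, and what changes is vibration. Counted over 41 of the class's steps, the correction has a median of -7.5 kcal/mol; the middle four fifths reach from -8.7 kcal/mol to -5.5 kcal/mol; the step told here lies inside that range. To estimate a further step of this class, take 7.5 kcal/mol off its electronic barrier and expect to be within 2.0 kcal/mol, as for at least four in five counted steps. Tried on this step: 99.4 kcal/mol with 7.5 kcal/mol taken off comes to 91.9 kcal/mol; the calculation gives 91.1 kcal/mol: 0.8 kcal/mol off, inside the margin. B3LYP-D3(BJ)/def2-SVP puts this step's electronic barrier too low: on the same geometries ωB97M-V/def2-TZVP gives 110.0 kcal/mol.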